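`O=[C:4]1[CH2:8][C:7](F)=[CH:3][C@@H:5](c2ccccc2)[O:9]1`

Bonds to account for: C8-C4 breaks and C5-O9 breaks, and these are the only two that go; no bond forms between atoms that were apart. The rest is change of order in bonds already there: C8-C7 rises to a double bond, C3-C5 rises to a double bond, O9-C4 rises to a double bond, and C7-C3 drops to a single bond. Whole reaction with labels, for later: `O=[C:4]1[CH2:8][C:7](F)=[CH:3][C@@H:5](c2ccccc2)[O:9]1>>O=[C:4]=[O:9].F[C:7](=[CH2:8])/[CH:3]=[CH:5]/c1ccccc1`.

The reactant is `O=C1CC(F)=C[C@@H](c2ccccc2)O1`, a six-membered ring holding one oxygen, with a carbonyl oxygen outside the ring. Labelled, it is `O=[C:4]1[CH2:8][C:7](F)=[CH:3][C@@H:5](c2ccccc2)[O:9]1`. Walking round the ring: C4 is the carbonyl carbon, bonded to the ring oxygen O9 and to C8. C8 is a methylene carbon between C4 and C7. C7 carries the fluorine and is drawn with a double bond to C3, which carries one hydrogen. C5 comes next, a stereocentre with a phenyl group and one hydrogen on it, and O9 joins it back to C4.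

Two molecules come out. One is `O=[C:4]=[O:9]`, carbon dioxide, made of C4, O9 and the carbonyl oxygen of the reactant. The other is the diene `[CH2:8]=[C:7](F)/[CH:3]=[CH:5]/c1ccccc1`, whose four-carbon chain runs C8, C7, C3, C5. The fluorine stays on C7, an inner carbon of the diene, right beside the terminal methylene C8. The phenyl group stays on C5, at the other end of the chain. The stereocentre at C5 is gone from the product, and the C3-C5 double bond is drawn with the phenyl group and C7 on opposite sides.

A card of this reaction's class is counted over 53 reactions that we have computed ourselves, each with a path that joins its two ends; each is, as drawn, a retro-hetero-Diels-Alder loss of carbon dioxide from a 3,6-dihydro-2-pyranone to a diene; all of them are computed here along the path that forms the new stereogenic double bond in the (E) form, and start from a 3,6-dihydro-2-pyranone with groups at position 6 and on the double bond. Energies are electronic energies at ωB97M-V/def2-TZVP//B3LYP-D3(BJ)/def2-SVP in the gas phase; a barrier counts from the minimum at the reactant end of the path. On the card the middle eight tenths of the barriers run from 36.3 kcal/mol to 50.2 kcal/mol, around a median of 40.6 kcal/mol. As an estimate for a member left out, the median of the others has a mean absolute error of 4.9 kcal/mol; for 21% of the members it lies within two kcal/mol. For this reaction the estimate, the median of the other members, is 40.7 kcal/mol. Computed for this reaction itself, the barrier is 34.4 kcal/mol. Among the card's barriers this one lies under the lower end of the span that holds eight of ten. The estimate is 6.3 kcal/mol too high; this miss is larger than the card's mean error, 4.9 kcal/mol. At the saddle point, for C8-C4 the card's middle eight tenths run from 1.69 Å to 1.81 Å, the card's estimate is 1.74 Å, the calculated length 1.70 Å; for C5-O9 the card's middle eight tenths run from 2.20 Å to 2.26 Å, the card's estimate is 2.24 Å, the calculated length 2.23 Å. The saddle point is central, judged by how far the bond changes have come.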